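`CC(C)[C:6]1=[C:9](Cl)[C:5](=[O:8])[C:7](=[O:3])[O:2]1>>CC(C)[C:6]([C:9](Cl)=[C:5]=[O:8])=[O:2].[C-:7]#[O+:3]`

`CC(=O)c1ccc([C:6]2=[C:9](Cl)[C:5](=[O:8])[C:7](=[O:3])[O:2]2)cc1>>CC(=O)c1ccc([C:6]([C:9](Cl)=[C:5]=[O:8])=[O:2])cc1.[C-:7]#[O+:3]`

The two reactions shown share their class: either one, taken from left to right as drawn, is a loss of carbon monoxide from a furan-2,3-dione to an alpha-oxoketene.

The single change between the two structures is the group on C6: the isopropyl member carries an isopropyl group there, the 4-acetylphenyl member a 4-acetylphenyl group. The left-hand side of each reaction is one molecule built on a five-membered ring. Its ring atoms are O2, C6, C9, C5 and C7, with a double bond between C6 and C9, chlorine on C9, and O8 and O3 as carbonyl oxygens on C5 and C7. The right-hand side is two molecules: an open-chain alpha-oxoketene and carbon monoxide, which consists of C7 and O3. In both reactions two bonds break, O2-C7 and C7-C5. The right-hand side joins no pair of atoms that is unbonded on the left-hand side; its new bonds are added bond multiplicity. O2-C6 rises to a double bond, which makes C6 a ketone carbon. C5-C9 rises to a double bond, and C9-C6 drops to a single bond. C7-O3 rises to a triple bond, with formal charges on C7 and O3.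

The changed group is bonded directly to C6 on both sides, and C6 is an atom whose bonds change: a ring carbon on the left-hand side, the ketone carbon on the right-hand side. In the isopropyl member the central carbon of the group is the atom on C6. In the 4-acetylphenyl member a benzene ring carbon is the atom on C6, and the acetyl group stands para to it, further off from the atoms whose bonds change.

Right-hand side less left-hand side, taken between the separate, relaxed molecules of the two sides: that is either member's reaction energy; the four numbers rest on the structures optimised in the gas phase; two reaction energies within 1.0 kcal/mol of each other are too close to call; otherwise the more negative one is named as the lower; the level B3LYP-D3(BJ)/def2-SVP and electronic energy are common to the four reaction energies.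

In the gas phase, 25.3 kcal/mol is computed as the reaction energy of the isopropyl member, 28.8 kcal/mol as that of the 4-acetylphenyl member; the isopropyl member's reaction energy is the lower of the two, by 3.5 kcal/mol.

The isopropyl member has a reaction energy of 26.6 kcal/mol in a conductor-like polarizable continuum model of toluene, the 4-acetylphenyl member one of 29.8 kcal/mol: a difference of 3.2 kcal/mol, and the isopropyl member lies lower.

On paper, the 4-acetylphenyl member's reaction forwards and the isopropyl member's backwards add up to an exchange, whose energy is the 4-acetylphenyl member's reaction energy less the isopropyl member's.

On going from the gas phase to the conductor-like model of toluene the reaction energy of the isopropyl member shifts by +1.3 kcal/mol, the one of the 4-acetylphenyl member by +1.0 kcal/mol; the difference between the two changes by 0.3 kcal/mol, from +3.5 kcal/mol to +3.2 kcal/mol.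

For 341 pairs from 235 reactions of the class, this change of medium shifts a reaction energy by 0.9 kcal/mol and the difference within a pair by 0.2 kcal/mol, median sizes; in eight pairs out of ten the difference changes by at most 0.5 kcal/mol; 196 pairs can be ranked in the gas phase, and in the conductor-like model of toluene the ranking is unchanged in 190, reversed in none and lost, as too close, in 6; that count includes this pair.

Given a further pair from this class, take the difference in the conductor-like model of toluene to be its value in the gas phase: within 0.5 kcal/mol of that value eight times out of ten; the lower member stays the lower in 190 of 196 pairs that can be ranked; for a single reaction energy the median shift is 0.9 kcal/mol, two times the difference's 0.2 kcal/mol or more; the counts compare one setting with the other and give no verdict on the continuum model.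

Held against that rule, this pair's difference changes by 0.3 kcal/mol, within the rule's 0.5 kcal/mol; the ranking is the same both times: the isopropyl member lies lower in the gas phase and in the conductor-like model of toluene.

How often such an estimate holds was counted on some computed cases of the class; for further cases it may hold less often.

With the geometries unchanged, a better level, ωB97M-V/def2-TZVP, gives gas-phase reaction energies of +19.0 kcal/mol for the isopropyl member and +20.1 kcal/mol for the 4-acetylphenyl member. In toluene, by the same solvent shifts as above, they become +20.3 kcal/mol for the isopropyl member and +21.1 kcal/mol for the 4-acetylphenyl member, so there the two reaction energies are too close to rank.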